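Start with what you can read off the drawing: `CCC[CH2:3][OH:4].COC(=O)OC[CH:7]=[O:5]>>CCC[CH:3]=[O:4].COC(=O)OC[CH2:7][OH:5]`. On the left, C3 carries O4 with its H4, along with H3 and a propyl chain. C7 is the carbonyl carbon, double-bonded to O5, and beside it stands a methylene group bearing the carbonate oxygen. Which bonds must change? H3 leaves C3 for C7, and H4 leaves O4 for O5.

As drawn, from left to right, this step is an uncatalysed transfer of two hydrogens from an alcohol to a carbonyl group.

What would you expect from these structures alone? The forecaster reasoned that the C3-H3 bond would be strong and unpolarized. It thought the moving hydrogen would find little electronic stabilization on its way. It assumed the partners would have to squeeze into a tight cyclic arrangement. The forecaster expected each of these to add to the barrier. It judged that the attraction between the hydroxyl group and the carbonyl oxygen would lower the start only slightly.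

And the energy of the whole step? The forecaster reasoned that the two sides would be nearly balanced, with one alcohol oxidized and one aldehyde reduced. The forecaster argued that the carbonate side would destabilize its aldehyde by inductive withdrawal. It expected the products to end below the reactants.

Now let's turn to the numbers. Here the level is ωB97M-V/def2-TZVP//B3LYP-D3(BJ)/def2-SVP in the gas phase, energies are told in electronic energy and a barrier is measured from the separated molecules, save where something else is named.

How high is the pass, then? The saddle point stands at a 24.7 kcal/mol barrier at ωB97M-V/def2-TZVP//B3LYP-D3(BJ)/def2-SVP in the gas phase, in electronic energy, above the separated molecules. The blind forecast of 38.0 kcal/mol for the barrier in electronic energy above the separated molecules at ωB97M-V/def2-TZVP//B3LYP-D3(BJ)/def2-SVP in the gas phase was 13.3 kcal/mol too high.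

From where do you count? The two partners can also sit together as a complex, and from there the climb is a 31.1 kcal/mol barrier at ωB97M-V/def2-TZVP//B3LYP-D3(BJ)/def2-SVP in the gas phase, in electronic energy, above the complex of the two partners. At this level the complex lies further below the separated molecules than the forecaster's guess of a slight lowering suggested.

How far apart do the two zeros lie at the level of the geometries? Counted from the complex of the two partners the barrier in electronic energy at B3LYP-D3(BJ)/def2-SVP in the gas phase is 9.3 kcal/mol higher than counted from the separated molecules. The depth of the complex is no sharp number here: in a double-zeta basis close partners borrow each other's basis functions, and that lowers both the complex and the transition state by a few kcal/mol against the separated molecules.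

Now keep the structures and change the method. What do you get? Keeping the structures of the saddle point and of the minima on both sides as B3LYP-D3(BJ)/def2-SVP gave them, the barrier in electronic energy above the separated molecules in the gas phase is 15.8 kcal/mol at B3LYP-D3(BJ)/def2-SVP, 23.6 kcal/mol at M06-2X/6-311+G(d,p), 23.0 kcal/mol at ωB97X-D/6-311+G(d,p), 19.2 kcal/mol at ωB97X-D/def2-SVP and 24.7 kcal/mol at ωB97M-V/def2-TZVP. Set against the level of the geometries, going from B3LYP-D3(BJ)/def2-SVP to M06-2X/6-311+G(d,p)//B3LYP-D3(BJ)/def2-SVP, in electronic energy in the gas phase, raises the barrier, counted from the separated molecules, by 7.8 kcal/mol, and going from B3LYP-D3(BJ)/def2-SVP to ωB97X-D/6-311+G(d,p)//B3LYP-D3(BJ)/def2-SVP, in electronic energy in the gas phase, raises the barrier, counted from the separated molecules, by 7.2 kcal/mol. One more comparison: going from B3LYP-D3(BJ)/def2-SVP to ωB97X-D/def2-SVP//B3LYP-D3(BJ)/def2-SVP, in electronic energy in the gas phase, raises the barrier, counted from the separated molecules, by 3.4 kcal/mol.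

Next, surround the molecules with a continuum: the barrier, counted from the separated molecules, rises by 1.9 kcal/mol on the way from the gas phase into a conductor-like polarizable continuum model of toluene, at B3LYP-D3(BJ)/def2-SVP, in electronic energy, and the barrier, counted from the separated molecules, rises by 1.6 kcal/mol on the way from the gas phase into the SMD (solvation model based on density) continuum model of toluene, at B3LYP-D3(BJ)/def2-SVP, in electronic energy. Change the solvent: the barrier, counted from the separated molecules, rises by 3.5 kcal/mol on the way from the gas phase into a conductor-like polarizable continuum model of acetonitrile, at B3LYP-D3(BJ)/def2-SVP, in electronic energy, while the barrier, counted from the separated molecules, rises by 2.8 kcal/mol on the way from the gas phase into the SMD (solvation model based on density) continuum model of acetonitrile, at B3LYP-D3(BJ)/def2-SVP, in electronic energy.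

Where does the step lead? The step shows a reaction energy of -5.0 kcal/mol at ωB97M-V/def2-TZVP//B3LYP-D3(BJ)/def2-SVP in the gas phase, in electronic energy, between the separate, relaxed molecules of the two sides. The blind forecast of -4.0 kcal/mol for the reaction energy in electronic energy between the separate, relaxed molecules of the two sides at ωB97M-V/def2-TZVP//B3LYP-D3(BJ)/def2-SVP in the gas phase was 1.0 kcal/mol too high, which counts as a hit. The path shows a reaction energy of -5.8 kcal/mol at ωB97M-V/def2-TZVP//B3LYP-D3(BJ)/def2-SVP in the gas phase, in electronic energy, between the minima at the two ends of the path. It also carries a reaction energy of -7.0 kcal/mol at B3LYP-D3(BJ)/def2-SVP in the gas phase, in electronic energy, between the minima at the two ends of the path.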